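Which bonds change in this step, between which atoms, and what does the calculation give for its barrier and for the class it belongs to?

In `C/[N:4]=[N+:2](\C)[N-:8]C(=O)C(F)(F)F.C1CC1[CH:1]=[CH2:5]>>C[N:4]1[N:2](C)[N:8](C(=O)C(F)(F)F)[CH2:5][C@H:1]1C1CC1`, one methyl group sits on N4 and another on N2, a trifluoroacetyl group sits on N8, a cyclopropyl group sits on C1, and C5 is a methylene end. The step drawn here, read from left to right, is a 1,3-dipolar cycloaddition of an azimine to an alkene.

The azimine is a chain of three nitrogen atoms, with N2 in the middle. A double bond joins N4 to N2, and N4 carries no formal charge. N2 bears the positive formal charge. N8, joined to N2 by a single bond, bears the negative formal charge. The carbonyl carbon of the trifluoroacetyl group is bound directly to N8. The alkene is vinylcyclopropane: a double bond joins C1 and C5, with one hydrogen on C1 and two on C5.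

The two ends of the azimine, N4 and N8, are the atoms that meet the alkene. N4-C1 forms, and N8-C5 forms. N4-N2 drops to a single bond, and C1-C5 drops to a single bond. The product is a saturated ring of five atoms, running N4, N2, N8, C5, C1, and it has no formal charges. C1 is a stereocentre in the product, drawn in one configuration.

No structure was relaxed in a solvent model: each such model acts on the gas-phase geometries as they are; the level is B3LYP-D3(BJ)/def2-SVP throughout, and the kind of energy is electronic; the zero of every barrier is the separated molecules. This step's barrier is 4.1 kcal/mol in the gas phase and 7.1 kcal/mol in a conductor-like polarizable continuum model of toluene, a shift of +3.0 kcal/mol with the change of medium. With 203 steps of this class counted, the median of the shifts is +2.3 kcal/mol, and +1.0 kcal/mol to +3.5 kcal/mol is the span of eight in ten; this step belongs to those counted and lies within that span. When a further step of the class is taken up, the class's rule gives that step's barrier in the conductor-like model of toluene as the one in the gas phase plus 2.3 kcal/mol; the margin on that is 1.3 kcal/mol, the span's greatest distance from the median; what the margin covers is the shift's spread among the counted steps, not a model's error; with 1.3 kcal/mol of margin on 2.3 kcal/mol, eight cases of ten share the sign of the shift, while its size runs from +1.0 kcal/mol to +3.5 kcal/mol. On the present step 4.1 kcal/mol plus 2.3 kcal/mol comes out at 6.4 kcal/mol, while the conductor-like model of toluene gives 7.1 kcal/mol, so that 0.7 kcal/mol lies between the two, inside the margin; the barrier in the gas phase, left as it is, lies 3.0 kcal/mol from the value computed in the conductor-like model of toluene. This step's numbers are for its endo transition state. On the same geometries the more reliable ωB97M-V/def2-TZVP gives this step a gas-phase barrier of 13.0 kcal/mol.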